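What does a barrier do when the group exchanged stands on no atom that gains or loses a bond? The reaction, drawn for the dimethylcarbamoyl member, is `FC(F)(F)/[CH:5]=[CH:9]/[CH:4]=[CH2:8].CN(C)C(=O)C[CH:1]=[O:2]>>CN(C)C(=O)C[C@@H:1]1[C@H:5](C(F)(F)F)[CH:9]=[CH:4][CH2:8][O:2]1`. The diene `FC(F)(F)/[CH:5]=[CH:9]/[CH:4]=[CH2:8]` carries a trifluoromethyl group on C5, and its methylene end is C8. The aldehyde `CN(C)C(=O)C[CH:1]=[O:2]` brings C1 and O2. Two bonds form, C5-C1 and C8-O2, and the drawn product holds a ring of six atoms: C1, C5, C9, C4, C8 and O2. In the same step C1-O2, C5-C9 and C4-C8 each drop to a single bond, and C9-C4 rises to a double bond.

The second member has the aldehyde `Fc1cc(F)cc(C[CH:1]=[O:2])c1` and the same diene. The one change stands on the methylene carbon bonded to C1: a 3,5-difluorophenyl group replaces the dimethylcarbamoyl group. That methylene carbon forms no new bond and breaks none; it is a neighbour of C1.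

What has to be known? To begin with, does the exchange reach the barrier at all, and in which direction? An energy needs its convention: the level is ωB97M-V/def2-TZVP//B3LYP-D3(BJ)/def2-SVP in the gas phase, the energies are given in electronic energy and a barrier is counted from the separated molecules, unless something else is named. Between the two members, the calculation finds that going from the dimethylcarbamoyl member to the 3,5-difluorophenyl member lowers the barrier in electronic energy above the separated molecules at ωB97M-V/def2-TZVP//B3LYP-D3(BJ)/def2-SVP in the gas phase by 3.0 kcal/mol, from 25.2 kcal/mol to 22.2 kcal/mol.

A barrier alone leaves the structures open. Both computed saddle points are endo, and in each the reacting atoms form a ring of six atoms. How far have the bonds come in each? For that question, by bond order is meant the Wiberg bond order in the IAO basis, at B3LYP-D3(BJ)/def2-SVP. The exchanged group stands beside C1. The bond to ask about then is C5-C1: what is its length in each member? The same question goes to C8-O2, at the other end of the diene, and then comes the evenness of the two. In the optimised structures, the two members are about the same in the C5-C1 distance, the C8-O2 distance, the mean share of their change in bond order that the two forming bonds have made and the synchronicity, all at the transition state.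

Where on the path does each saddle point stand? In both cases the answer is plain: the transition state is central in both members.

And where does the step end? For the two products, the reaction energy in electronic energy between the separate, relaxed molecules of the two sides at ωB97M-V/def2-TZVP//B3LYP-D3(BJ)/def2-SVP in the gas phase for the 3,5-difluorophenyl member, -27.4 kcal/mol, is higher than that for the dimethylcarbamoyl member, -30.0 kcal/mol.

One question remains: what do the two members show with the geometry's own method? The barrier in electronic energy above the separated molecules at B3LYP-D3(BJ)/def2-SVP in the gas phase for the dimethylcarbamoyl member, 18.8 kcal/mol, is higher than that for the 3,5-difluorophenyl member, 14.8 kcal/mol.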